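How far does the barrier of a step like this one depend on the calculation behind it, and what do I allow for on a next step of its kind?

That is a good thing to ask, and the answer starts from the drawing, with the groups that sit on and next to the reacting atoms: `N[C:1](=O)/[C:5](O)=[C:7](/N)[OH:6]>>N[C:7]#[C:5]O.N[C:1](=O)[OH:6]`. A class here gathers steps in which the same bonds change; in this step a carbon-oxygen bond forms, a carbon-carbon bond breaks, a carbon-oxygen bond breaks and a carbon-carbon double bond becomes a triple bond; its fellow members are steps that start from one molecule, from a public data set, recomputed here. Of a structure only the changing bonds, and which of them have an atom in common, decide on membership; 10 non-hydrogen atoms is the largest member's size.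

Let us go through the reactant patiently, since it is a single open-chain molecule. C7 carries an amino group and the hydroxyl oxygen O6, and a double bond joins it to C5. C5 carries a hydroxyl group of its own and is bonded to C1. C1 is the carbon of an amide group, with its carbonyl oxygen and its amino group. The reacting atoms run along the chain C1, C5, C7, O6. In this step C1-O6 forms, while C5-C1 and C7-O6 break, so the reactant comes apart into two molecules. At the saddle point these atoms form a ring of four atoms. One product is carbamic acid, where C1 now bears O6 as a hydroxyl group. The other is an alkyne, with a new triple bond between C5 and C7; C5 bears a hydroxyl group and C7 an amino group.

Geometries from B3LYP-D3(BJ)/def2-SVP; on them electronic energies in the gas phase, barriers from the minimum at the reactant end of the path. The barrier of this step: 84.9 kcal/mol at M06-2X/def2-TZVP; 81.1 kcal/mol at ωB97M-V/def2-TZVP; the move, -3.8 kcal/mol. Among the 87 steps of its class computed alike the median move is -2.3 kcal/mol; between -3.5 kcal/mol and -1.5 kcal/mol lie eight of ten: this step lies under the lower end of that span. What carries over to a next step computed alike is the barrier at M06-2X/def2-TZVP plus the class's median, with an allowance of 1.2 kcal/mol, as an estimate of the barrier at ωB97M-V/def2-TZVP: the sum lay that near in eight of ten or more of the steps counted. If nothing is added, this step's barrier at M06-2X/def2-TZVP is 3.8 kcal/mol off the one at ωB97M-V/def2-TZVP; once the median is added the distance is 1.5 kcal/mol (the sum: 82.6 kcal/mol): outside the allowance. This step belongs to the 87 steps counted.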